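Look at the drawn structures first, because everything you can say today comes from them: `c1(n(COC[C:8]#[CH:3])c(Cc2ccccc2)c(c(=O)[nH]1)C(C)C)=O.O(C)c1ccc(cc1)[N:2]=[N+:6]=[N-:4]>>O=c1c(C(C)C)c(Cc2ccccc2)n(c([nH]1)=O)COC[c:8]1[cH:3][n:4][n:6][n:2]1-c1ccc(OC)cc1`. On the left you have two molecules. The substrate is a uracil ring carrying a benzyl group, an isopropyl group and a chain with an ether oxygen, and that chain bears the alkyne C8-C3. C3 is the terminal carbon with its hydrogen. The anisyl azide has the nitrogen chain N2, N6, N4, with N2 on the ring that bears the methoxy group. Which bonds must form? Compare the two sides: C3-N4 forms and C8-N2 forms, and a new ring closes. In the product the anisyl ring sits on N2 and the ether chain sits on C8, and those two atoms are bonded.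

As drawn, the step is a cycloaddition of an azide to a terminal alkyne that gives the 1,5-triazole.

What can you say from the drawing? The forecaster was given the drawings, the bonds that change, the method and what was asked, and no number. The forecaster judged that neither partner was strongly activated. It reasoned that the barrier would come mainly from distorting both partners. The forecaster pictured the uracil ring and the benzyl group holding the anisyl azide close. It expected part of that contact to be lost at the saddle point.

And the two new bonds? The forecaster reasoned that C3 and N4 were the unhindered ends, so C3-N4 could advance further. The forecaster argued that C8-N2 joined two substituted centres. It expected contact between the aryl group and the side chain to keep that bond somewhat longer.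

Now turn to the calculation. Both geometries and energies were obtained with the neural network potential OrbMol v2. The potential imitates ωB97M-V/def2-TZVPD. Energies and geometries both include a correction from a small network taught on related steps at the potential's target DFT level. Gas-phase electronic energy is meant, measured from the partners' complex.

How high is the climb? The reactants face a 24.0 kcal/mol barrier. The blind forecast of 21.5 kcal/mol for the barrier was 2.5 kcal/mol too low. The barrier is counted from a single conformer and arrangement of the partners, and a lower one may exist.

What about the two sides of the step? The step as drawn comes with a -66.0 kcal/mol reaction energy, between the minima at either end.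

Now look at the saddle point itself. The charges and the Wiberg bond orders were computed with GFN2-xTB. How much bond do you find between the two partners? The transition state shows a C3-N4 bond order of 0.31 in the transition state and a C8-N2 bond order of 0.23. And the bonds of the alkyne and the azide? The alkyne has a C3-C8 bond order of 2.57. The azide has an N2-N6 bond order of 1.44 and an N6-N4 bond order of 2.05.

Finally, the distances. For scale, the product has C3-N4 at 1.36 Å in the path's last minimum and C8-N2 measuring 1.36 Å at the path's end. Back at the transition state, you find C3-N4 measuring 2.06 Å at the transition state. The guess of 2.13 Å for C3-N4 was 0.07 Å too long. And the other new bond? The calculation gives C8-N2 at 2.20 Å in the transition structure. The forecast of 2.21 Å for C8-N2 proved 0.01 Å too long.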